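`O=[N+]([O-])c1ccc([C@H:6]2[CH:1]=[CH:7][S:2]2)cc1>>O=[N+]([O-])c1ccc(/[CH:6]=[CH:1]/[CH:7]=[S:2])cc1`

`Fc1ccc([C@H:6]2[CH:1]=[CH:7][S:2]2)cc1>>Fc1ccc(/[CH:6]=[CH:1]/[CH:7]=[S:2])cc1`

The two reactions shown share their class: either one, taken from left to right as drawn, is a four-electron ring opening of a 2H-thiete.

One group separates these two reactions: the 4-nitrophenyl member has a nitro group on its benzene ring where the 4-fluorophenyl member has a fluorine atom. On the left-hand side of each reaction stands a four-membered ring of S2, C6, C1 and C7, with a double bond between C1 and C7; C6 carries a hydrogen and the substituted benzene ring. On the right-hand side stands an open chain: the benzene ring, then C6, C1 and C7, with the sulfur S2 at the end, a thioaldehyde. Both reactions change the same bonds. S2-C6 breaks, and the ring is gone. C1-C6 rises to a double bond. S2-C7 rises to a double bond. C7-C1 drops to a single bond. On both sides the whole aryl group is bonded to C6, an atom whose bonds change. The nitro group or the fluorine atom stands on the ring carbon opposite the one bonded to C6, further off from the reacting atoms.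

Only the level changes; the reaction energies stay electronic and in the gas phase; the same structures, those optimised at B3LYP-D3(BJ)/def2-SVP, are used at both levels; both reaction energies are defined alike: the difference between the reactant and the product, each at its lowest located minimum, with the left-hand side subtracted; reaction energies are ranked with their signs, the more negative being the lower, and not ranked at 1.0 kcal/mol or less apart.

At B3LYP-D3(BJ)/def2-SVP, -13.4 kcal/mol is computed as the reaction energy of the 4-nitrophenyl member, -14.7 kcal/mol as that of the 4-fluorophenyl member, so that the 4-fluorophenyl member lies 1.3 kcal/mol lower.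

At B3LYP-D3(BJ)/def2-TZVP the 4-nitrophenyl member shows a reaction energy of -13.1 kcal/mol, the 4-fluorophenyl member one of -14.5 kcal/mol: a difference of 1.4 kcal/mol, and the 4-fluorophenyl member lies lower.

Subtracting the 4-nitrophenyl member's reaction energy from the 4-fluorophenyl member's gives the energy of a formal exchange: the 4-fluorophenyl member's reaction forwards, the 4-nitrophenyl member's backwards.

As the level changes, the 4-nitrophenyl member's reaction energy shifts by +0.3 kcal/mol, the 4-fluorophenyl member's by +0.2 kcal/mol; that takes the difference from -1.3 kcal/mol to -1.4 kcal/mol: a change of 0.1 kcal/mol.

For 120 counted pairs from 97 reactions of the class, 0.5 kcal/mol is the median size of a difference's change, 0.3 kcal/mol that of a reaction energy's shift; in eight pairs out of ten the change is 1.0 kcal/mol or less; for the 87 pairs that can be ranked at B3LYP-D3(BJ)/def2-SVP, the ranking at B3LYP-D3(BJ)/def2-TZVP is the same in 84, reversed in none and too close to call in 3; this pair was itself counted for the class.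

For a pair of the class that was not counted, no correction is applied: the difference at B3LYP-D3(BJ)/def2-SVP is taken over at B3LYP-D3(BJ)/def2-TZVP, and eight times out of ten that misses by 1.0 kcal/mol or less; the ranking is kept in 84 of 87 ranked pairs; single reaction energies are shifted no more than differences in this class: 0.3 kcal/mol against 0.5 kcal/mol in the median; agreement between the two settings is counted; the accuracy of either level is a separate matter.

This pair: a change of 0.1 kcal/mol in the difference, within the 1.0 kcal/mol that covers eight pairs in ten; and the 4-fluorophenyl member keeps the lower reaction energy from B3LYP-D3(BJ)/def2-SVP to B3LYP-D3(BJ)/def2-TZVP.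

How often such an estimate holds was counted on some computed cases of the class; for further cases it may hold less often.

On the same geometries the more reliable ωB97M-V/def2-TZVP gives reaction energies of -5.8 kcal/mol for the 4-nitrophenyl member and -7.1 kcal/mol for the 4-fluorophenyl member.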